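`C/[CH:5]=[N+:8](/C)[O-:7].CO/[CH:1]=[CH:9]/C>>CO[C@H:1]1[C@@H:5](C)[N:8](C)[O:7][C@@H:9]1C`

`C/[CH:5]=[N+:8](/C)[O-:7].C/[CH:9]=[CH:1]/C(F)(F)F>>C[C@@H:5]1[N:8](C)[O:7][C@@H:9](C)[C@@H:1]1C(F)(F)F`

Read from left to right, both reactions drawn here are of one class: each is a 1,3-dipolar cycloaddition of a nitrone to an alkene.

Fixed in both the methoxy member and the trifluoromethyl member: the nitrone. C5 is double-bonded to N8 and carries a methyl group and a hydrogen; N8 carries a methyl group, a formal positive charge and O7, which has the formal negative charge. One end of the alkene is fixed too: C9 carries a methyl group and a hydrogen, and is double-bonded to C1. Bond changes, told once for both: C5-C1 forms and O7-C9 forms. C5-N8 drops to a single bond, C1-C9 drops to a single bond, and no bond breaks as drawn. The one varied group sits on C1: a methoxy group, attached through its oxygen, in the methoxy member, and a trifluoromethyl group in the trifluoromethyl member. C1 is itself a reacting atom, one end of the new bond C5-C1. Each product is a saturated ring of five atoms, running C1, C5, N8, O7, C9, with the formal charges gone. Methyl groups stand on C5, N8 and C9, and the varied group stays on C1. C1, C5 and C9 are stereocentres as drawn.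

The barriers are given in electronic energy, in the gas phase; a gap is called only where it is larger than 1.0 kcal/mol; either member's barrier starts from the separated molecules; one set of geometries, from B3LYP-D3(BJ)/def2-SVP, serves both levels. Each member's transition state is the endo one; the exo paths are not compared here. Endo and exo go by the alkene's methyl group here, and not by its trifluoromethyl or ether group.

The methoxy member's barrier stands at 18.3 kcal/mol and the trifluoromethyl member's at 8.7 kcal/mol at B3LYP-D3(BJ)/def2-SVP; the trifluoromethyl member's is the lower by 9.6 kcal/mol.

At ωB97M-V/def2-TZVP, the methoxy member has a barrier of 25.0 kcal/mol and the trifluoromethyl member one of 15.0 kcal/mol: the trifluoromethyl member has the lower barrier, by 10.0 kcal/mol.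

The change from B3LYP-D3(BJ)/def2-SVP to ωB97M-V/def2-TZVP moves the methoxy member's barrier by +6.7 kcal/mol and the trifluoromethyl member's by +6.3 kcal/mol; the trifluoromethyl member's barrier less the methoxy member's makes a gap of -9.6 kcal/mol before the change and of -10.0 kcal/mol after, a move of 0.4 kcal/mol.

Among 340 counted pairs that 432 reactions of the class form, the median size of a barrier's move is 5.3 kcal/mol, that of a gap's move 0.6 kcal/mol; 1.0 kcal/mol or less is the move of eight gaps in ten; the order that is called at B3LYP-D3(BJ)/def2-SVP, in 249 pairs, stands at ωB97M-V/def2-TZVP in 214, is turned round in 1 and is too close to call in 34; this pair is among those counted.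

If a further pair of this class is in question, carry the gap over from B3LYP-D3(BJ)/def2-SVP to ωB97M-V/def2-TZVP unchanged and allow 1.0 kcal/mol, which covers eight cases of ten; a barrier by itself moves by 5.3 kcal/mol in the median, at least twice as far as a gap (0.6 kcal/mol); what is counted is what the change of level does to a pair's gap, not the error of either level.

This pair's gap moves by 0.4 kcal/mol, within the allowance of 1.0 kcal/mol; the pair's order holds: the trifluoromethyl member has the lower barrier at B3LYP-D3(BJ)/def2-SVP and at ωB97M-V/def2-TZVP.

How often such an estimate holds was counted on some computed cases of the class; for further cases it may hold less often.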